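Look at the drawing before anything else: `Clc1ccc([CH:2]=[N+:7]=[N-:4])cc1.FC(F)(F)OC[C:5]#[CH:9]>>FC(F)(F)OC[C:5]1=[CH:9][N:4]=[N:7][C@@H:2]1c1ccc(Cl)cc1`. You have the diazo compound `[N-:4]=[N+:7]=[CH:2]c1ccc(Cl)cc1` and the terminal alkyne `[CH:9]#[C:5]COC(F)(F)F`. What sits on the atoms that react? C2 carries a hydrogen and the chlorophenyl ring, C9 carries a hydrogen, and C5 carries a methylene. N4 and N7 are the two nitrogens of the diazo group, with N4 at its end. C2-C5 forms and N4-C9 forms, and with them a ring of five atoms closes: C2, C5, C9, N4, N7.

Now the second reaction. Its alkyne is `[CH:9]#[C:5]CC(F)(F)F`, and the diazo partner stays as it was. Where is the change? On that methylene, the trifluoromethoxy group gives way to the trifluoromethyl group. The methylene itself gains no bond, and the changed group hangs on it, one atom beyond C5.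

What can you reason out from the structures alone? The forecaster reasoned that the barrier would hang mainly on how electron-poor the alkyne would be. It reasoned that a group pulling density from the triple bond should lower the barrier. It thought the methylene would damp the pull of either group. The forecaster argued that oxygen would give the trifluoromethoxy group a somewhat stronger pull on that methylene. The forecaster concluded that the two barriers would be close enough to call the same, with the trifluoromethoxy member marginally lower.

What follows is electronic energy at ωB97M-V/def2-TZVP on geometries from B3LYP-D3(BJ)/def2-SVP in the gas phase, with each barrier counted from the separated molecules, wherever nothing else is named. On the order of the two barriers, the blind forecast that the two barriers would come out about the same does not hold: the barrier in electronic energy above the separated molecules at ωB97M-V/def2-TZVP//B3LYP-D3(BJ)/def2-SVP in the gas phase for the trifluoromethyl member, 14.9 kcal/mol, is higher than that for the trifluoromethoxy member, 12.3 kcal/mol. The blind forecast of 0.6 kcal/mol for the gap between the two barriers in electronic energy above the separated molecules at ωB97M-V/def2-TZVP//B3LYP-D3(BJ)/def2-SVP in the gas phase came out 2.0 kcal/mol too small. Stated from one member to the other, the barrier in electronic energy above the separated molecules at ωB97M-V/def2-TZVP//B3LYP-D3(BJ)/def2-SVP in the gas phase of the trifluoromethyl member lies 2.6 kcal/mol above that of the trifluoromethoxy member.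

Now put the two transition states side by side. The bond orders are of Wiberg's kind, in the IAO basis, at B3LYP-D3(BJ)/def2-SVP. Begin with C2-C5, the bond that reaches C5, the atom carrying the methylene, and then take N4-C9. How far has each come in the two members? The two members are about the same in the mean share of their change in bond order that the two forming bonds have made, the share of its change in bond order that C2-C5 has made, the share of its change in bond order that N4-C9 has made and the synchronicity, all at the transition state. And the two forming bonds against each other? At the transition state of the trifluoromethyl member, C2-C5 and N4-C9 are about equally far along. Where on the path does the saddle point stand? The transition state is early in both members.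

Where does the step end? The reaction energy in electronic energy between the separate, relaxed molecules of the two sides at ωB97M-V/def2-TZVP//B3LYP-D3(BJ)/def2-SVP in the gas phase for the trifluoromethoxy member, -55.5 kcal/mol, and that for the trifluoromethyl member, -54.5 kcal/mol, are about the same. Finally, set the geometry's own level beside all this, where the barrier in electronic energy above the separated molecules at B3LYP-D3(BJ)/def2-SVP in the gas phase for the trifluoromethyl member, 10.2 kcal/mol, is higher than that for the trifluoromethoxy member, 7.9 kcal/mol.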